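In the five-membered furan ring of `COC(=O)[c:1]1[cH:4][cH:2]o[cH:5]1`, the ester group sits on C1, and C1 is bonded to C4 and C5. C2 and C5 are the two ring carbons bonded to the ring oxygen, so C5 stands next to the ester-bearing carbon. The aldehyde `[O:8]=[CH:6]CC(F)F` carries a difluoroethyl chain on its carbonyl carbon C6, which is double-bonded to O8. As drawn, the step reads `COC(=O)[c:1]1[cH:4][cH:2]o[cH:5]1.FC(F)C[CH:6]=[O:8]>>COC(=O)[C:1]1=[CH:4][C@H:2]2O[C@@H:5]1[O:8][C@H:6]2CC(F)F`. As drawn, from left to right, this step is a hetero-Diels-Alder reaction of a diene with a heterodienophile. C2-C6 and C5-O8 form, and C5 ends up bonded to both the ring oxygen and O8. C6-O8 drops to a single bond, C4-C1 rises to a double bond, and C2-C4 and C1-C5 drop to single bonds.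

The forecaster reasoned that the ester group on C1 should make the ring a poorer diene. It reasoned that the difluoroethyl chain should make the carbonyl more electrophilic. The forecaster judged that this pairing should weigh on the barrier. The ring would pay for its lost furan character, and the carbonyl would trade a strong pi bond for a comparatively weak sigma bond. Two oxygens sharing C5 should give some of that back, and the forecaster concluded that the reaction energy should lie on the downhill side.

At the transition state the reacting atoms form a ring of six atoms, and the path is endo. To attach numbers to this saddle point, unless the sentence names something else, read every energy as electronic energy at ωB97M-V/def2-TZVP on geometries from B3LYP-D3(BJ)/def2-SVP in the gas phase and every barrier as measured from the separated molecules. The calculation finds a 23.4 kcal/mol barrier above the separated molecules, in electronic energy at ωB97M-V/def2-TZVP//B3LYP-D3(BJ)/def2-SVP in the gas phase. The blind forecast of 31.0 kcal/mol for the barrier in electronic energy above the separated molecules at ωB97M-V/def2-TZVP//B3LYP-D3(BJ)/def2-SVP in the gas phase turned out 7.6 kcal/mol too high.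

The first correction brings a 25.2 kcal/mol barrier above the separated molecules, in electronic energy with zero-point energy at ωB97M-V/def2-TZVP//B3LYP-D3(BJ)/def2-SVP in the gas phase. The next gives a 24.4 kcal/mol barrier above the separated molecules, in enthalpy at ωB97M-V/def2-TZVP//B3LYP-D3(BJ)/def2-SVP in the gas phase. A third correction arrives at a 38.4 kcal/mol barrier above the separated molecules, in free energy (harmonic, 1 atm) at ωB97M-V/def2-TZVP//B3LYP-D3(BJ)/def2-SVP in the gas phase. The treatment of low modes after Grimme places the entropy of each vibration between that of a harmonic oscillator and that of a free rotor, closer to the rotor the softer the vibration, and it leaves zero-point energy and enthalpy harmonic. That treatment gives a 39.4 kcal/mol barrier above the separated molecules, in free energy (low modes after Grimme, 1 atm) at ωB97M-V/def2-TZVP//B3LYP-D3(BJ)/def2-SVP in the gas phase. A change of standard state alone leaves a 36.5 kcal/mol barrier above the separated molecules, in free energy (harmonic, 1 M) at ωB97M-V/def2-TZVP//B3LYP-D3(BJ)/def2-SVP in the gas phase. With both changes in place, the saddle point stands at a 37.5 kcal/mol barrier above the separated molecules, in free energy (low modes after Grimme, 1 M) at ωB97M-V/def2-TZVP//B3LYP-D3(BJ)/def2-SVP in the gas phase.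

The same geometries also serve for other levels, and the barrier in electronic energy above the separated molecules in the gas phase, always with the saddle point and the minima on both sides as optimised at B3LYP-D3(BJ)/def2-SVP, comes to 22.3 kcal/mol at B3LYP-D3(BJ)/def2-SVP, 20.7 kcal/mol at B3LYP-D3(BJ)/6-31G(d), 25.1 kcal/mol at B3LYP-D3(BJ)/def2-TZVP, 18.6 kcal/mol at PBE0-D3(BJ)/def2-SVP and 23.4 kcal/mol at ωB97M-V/def2-TZVP. On the basis-set side, set against B3LYP-D3(BJ)/def2-SVP, B3LYP-D3(BJ)/6-31G(d)//B3LYP-D3(BJ)/def2-SVP lowers the barrier, counted from the separated molecules, by 1.6 kcal/mol; both barriers are in electronic energy in the gas phase. A second basis set enters too: set against B3LYP-D3(BJ)/def2-SVP, B3LYP-D3(BJ)/def2-TZVP//B3LYP-D3(BJ)/def2-SVP raises the barrier, counted from the separated molecules, by 2.8 kcal/mol; both barriers are in electronic energy in the gas phase. Turning to the functional, set against B3LYP-D3(BJ)/def2-SVP, PBE0-D3(BJ)/def2-SVP//B3LYP-D3(BJ)/def2-SVP lowers the barrier, counted from the separated molecules, by 3.7 kcal/mol; both barriers are in electronic energy in the gas phase.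

The step ends with a 0.3 kcal/mol reaction energy between the separate, relaxed molecules of the two sides, in electronic energy at ωB97M-V/def2-TZVP//B3LYP-D3(BJ)/def2-SVP in the gas phase. The blind forecast of -3.0 kcal/mol for the reaction energy in electronic energy between the separate, relaxed molecules of the two sides at ωB97M-V/def2-TZVP//B3LYP-D3(BJ)/def2-SVP in the gas phase turned out 3.3 kcal/mol too low. The path shows a 7.4 kcal/mol reaction energy between the minima at the two ends of the path, in electronic energy at ωB97M-V/def2-TZVP//B3LYP-D3(BJ)/def2-SVP in the gas phase. It also shows a 13.9 kcal/mol reaction energy between the minima at the two ends of the path, in electronic energy at B3LYP-D3(BJ)/def2-SVP in the gas phase.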